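The bonds to be made and broken in `CC[C@@H:2](C)[c:4]1[n:1][o:6][c:8](=O)[o:7]1>>CC[C@@H:2](C)[N:1]=[C:4]=[O:7].O=[C:8]=[O:6]` are these: C2-N1 forms, C2-C4 breaks, N1-O6 breaks and C8-O7 breaks. As drawn, from left to right, this step is a loss of carbon dioxide from a dioxazolone to an isocyanate (the Lossen type).

The starting material is one molecule, `CC[C@@H:2](C)[c:4]1[n:1][o:6][c:8](=O)[o:7]1`, built on a five-membered ring. Going round that ring, C4 is joined to N1 and to O7, N1 is joined to O6, and C8 closes the ring between O6 and O7. C8 also carries an oxygen outside the ring, drawn as a carbonyl oxygen with no label, and that oxygen stays on C8 on the right-hand side. The one carbon group on the ring stands at C4 and is attached through C2. C2 bears one hydrogen, a methyl group and an ethyl group, and it is drawn as a stereocentre. The same stereo mark stands at C2 on both sides of the arrow, with N1 in the position that C4 holds on the left. N1 and C4 are joined on both sides of the arrow as well.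

C4-O7 rises to a double bond, and O6-C8 rises to a double bond. The ring is gone on the right, where two molecules stand. In the isocyanate `CC[C@@H:2](C)[N:1]=[C:4]=[O:7]`, N1 now bears C2 and C4 now bears O7. In the carbon dioxide `O=[C:8]=[O:6]`, C8 now bears O6 and its unlabelled oxygen, each by a double bond.

B3LYP-D3(BJ)/def2-SVP, gas phase, for energies, geometries and harmonic frequencies alike; in this class one molecule passes through the saddle point, and both barriers count from the reactant at its lowest located minimum. The energy that vibrations keep at absolute zero, the zero-point energy, differs between starting point and saddle point: that difference is added. A correction of -3.2 kcal/mol leads from 36.8 kcal/mol in electronic energy to 33.6 kcal/mol with zero-point energy. Four in five of 233 counted reactions of the class show a correction from -3.3 kcal/mol to -3.0 kcal/mol, median -3.2 kcal/mol. Taking 3.2 kcal/mol off the electronic barrier of each of these reactions gave the one with zero-point energy to within 0.2 kcal/mol in at least four cases in five: the margin to keep. For this reaction the median correction gives 33.6 kcal/mol, the computed barrier 33.6 kcal/mol: a gap of 0.0 kcal/mol, inside the margin.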